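Notes on one ring opening. The forecaster could see the drawn structures, the bonds that change, the level, the medium and what was asked. It could see none of the calculation's numbers. The step as drawn is `CO[C@H:2]1[CH:3]=[C:5](Cc2ccccc2)[C:7]1=O>>CO/[CH:2]=[CH:3]/[C:5](Cc1ccccc1)=[C:7]=O`.

Reading the left side first: a four-membered ring of C2, C3, C5 and C7. C2 carries the methoxy group, C5 carries the benzyl group, C7 is the carbonyl carbon, and C3 and C5 share the ring double bond. On the right the ring is gone and an open chain remains, with the methoxy group still on C2 and the oxygen still on C7.

The step drawn here, read from left to right, is an electrocyclic ring opening of a cyclobutenone to a vinylketene.

One bond breaks, C7-C2. C3-C2 rises to a double bond, C7-C5 rises to a double bond, and C5-C3 drops to a single bond.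

The forecaster reasoned that the methoxy group on C2 would feed its lone pair into the developing pi system. Such a donor should ease the opening and bring the barrier below that of a bare cyclobutenone. The forecaster judged that the benzyl group on C5 would have a small effect. It expected the step to be near balance in energy. With that balance and the donor's help, the transition state should lie roughly midway between the two ends. The forecaster expected C7-C2 to be stretched at that point but short of a complete break. From this it guessed one figure for the barrier and one for that distance.

Now the calculation, beginning with the convention for energies: energies are given in free energy (low modes after Grimme, 1 M) at ωB97M-V/def2-TZVP//B3LYP-D3(BJ)/def2-SVP in the gas phase, unless something else is named, and a barrier is counted from the minimum at the reactant end of the path. The ring opening has a barrier in free energy (low modes after Grimme, 1 M) above the minimum at the reactant end of the path at ωB97M-V/def2-TZVP//B3LYP-D3(BJ)/def2-SVP in the gas phase that comes to 24.2 kcal/mol. The blind forecast of 25.0 kcal/mol for the barrier in free energy (low modes after Grimme, 1 M) above the minimum at the reactant end of the path at ωB97M-V/def2-TZVP//B3LYP-D3(BJ)/def2-SVP in the gas phase came out 0.8 kcal/mol too high, which counts as a hit. Across the whole step there is a reaction energy of -2.7 kcal/mol in free energy (low modes after Grimme, 1 M) between the minima at the two ends of the path at ωB97M-V/def2-TZVP//B3LYP-D3(BJ)/def2-SVP in the gas phase. The path runs in one stage.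

Next, the geometry of the bond that breaks. The ring starts with a C7-C2 distance of 1.58 Å at the reactant end of the path, and the optimised saddle point has a C7-C2 distance of 2.09 Å at the transition state. The forecast of 2.10 Å for C7-C2 came out 0.01 Å too long, which counts as a hit.

Then the electrons, and a note on the definitions: the charges are IAO charges and the bond orders are of Wiberg's kind, in the IAO basis, at B3LYP-D3(BJ)/def2-SVP. The carbonyl end of the breaking bond shows a charge of 0.34 e on C7 at the reactant end of the path and a charge of 0.34 e on C7 at the transition state. The methoxy end shows a charge of 0.04 e on C2 at the reactant end of the path and a charge of 0.00 e on C2 at the transition state.

Now the four bonds at the saddle point. The bond that breaks comes with C7-C2 with a bond order of 0.41, and C7-C2 stands at 56% of its change in bond order. The two bonds that end up double in the chain show C7-C5 with a bond order of 1.30 and C3-C2 with a bond order of 1.29. The old ring double bond appears as C5-C3 with a bond order of 1.41. On position along the path: the blind forecast that the transition state would be central holds: the transition state is central.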